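One bond has to form and two have to break in `C[S@@:7](=[O:4])[C:3]1(c2ccco2)CC[CH2:8]1>>C[S:7][OH:4].c1coc([C:3]2=[CH:8]CC2)c1`: H8-O4 forms, H8-C8 breaks and C3-S7 breaks. In the same step C8-C3 rises to a double bond and S7-O4 drops to a single bond.

Start with the left side, as with any starting material. It holds a four-membered carbon ring and a furan ring, and one ring carbon carries both the furan and the sulfur. That carbon is C3, and it has four bonds to heavy atoms, so it has no hydrogen to give. Sulfur S7 carries a methyl group, the oxygen O4 and C3. The neighbouring ring carbon C8 supplies the hydrogen H8. The oxygen O4 picks up that hydrogen, and S7 departs with it as the fragment `CSO`. The carbon skeleton ends up as `C1=C(c2ccco2)CC1`. The right side shows the four-membered ring again, with the furan still attached.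

The step drawn here, read from left to right, is a sulfoxide syn elimination.

Anyone planning around this step asks for the barrier, and that one word hides several choices. How high is the saddle point? From which point on the energy scale is it counted? What happens to the figure when the same geometries go to another method?

To fix the terms, here the level is ωB97M-V/def2-TZVP//B3LYP-D3(BJ)/def2-SVP in the gas phase, energies are told in electronic energy and a barrier is measured from the reactant at its lowest located minimum, save where something else is named. Measured that way, the step carries a 40.0 kcal/mol barrier at ωB97M-V/def2-TZVP//B3LYP-D3(BJ)/def2-SVP in the gas phase, in electronic energy, above the reactant at its lowest located minimum.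

Next comes the starting point. Here one molecule starts the step, and the path itself begins at a minimum of its own. Taken from the start of the path, the step carries a 40.0 kcal/mol barrier at ωB97M-V/def2-TZVP//B3LYP-D3(BJ)/def2-SVP in the gas phase, in electronic energy, above the minimum at the reactant end of the path.

Now the method, the part a synthetic chemist tends to skim. On the geometries optimised at B3LYP-D3(BJ)/def2-SVP, the saddle point's and those of the minima on both sides, the barrier in electronic energy above the reactant at its lowest located minimum in the gas phase comes to 24.4 kcal/mol at B3LYP-D3(BJ)/def2-SVP, 30.6 kcal/mol at B3LYP-D3(BJ)/def2-TZVP, 35.3 kcal/mol at M06-2X/6-31G(d), 38.3 kcal/mol at M06-2X/def2-TZVP and 40.0 kcal/mol at ωB97M-V/def2-TZVP. All five figures belong to one saddle point.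

The next thing to do is to set each figure against the method that produced the geometries. With B3LYP-D3(BJ)/def2-SVP as the reference, B3LYP-D3(BJ)/def2-TZVP//B3LYP-D3(BJ)/def2-SVP gives a barrier, counted from the reactant at its lowest located minimum, that is 6.2 kcal/mol higher, in electronic energy in the gas phase. The second comparison keeps the same reference. With B3LYP-D3(BJ)/def2-SVP as the reference, M06-2X/6-31G(d)//B3LYP-D3(BJ)/def2-SVP gives a barrier, counted from the reactant at its lowest located minimum, that is 10.9 kcal/mol higher, in electronic energy in the gas phase. The third comparison keeps it too. With B3LYP-D3(BJ)/def2-SVP as the reference, M06-2X/def2-TZVP//B3LYP-D3(BJ)/def2-SVP gives a barrier, counted from the reactant at its lowest located minimum, that is 13.9 kcal/mol higher, in electronic energy in the gas phase.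

That leaves where the step leads, to the two fragments on the right of the drawing.

The step has a 6.4 kcal/mol reaction energy at B3LYP-D3(BJ)/def2-SVP in the gas phase, in electronic energy, between the minima at the two ends of the path.

The step has a 16.5 kcal/mol reaction energy at ωB97M-V/def2-TZVP//B3LYP-D3(BJ)/def2-SVP in the gas phase, in electronic energy, between the minima at the two ends of the path.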